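We begin at the reactant end of the path, with every bond as drawn, and we put the whole reaction on the board: `[H]/N=[C:3](\N)[NH:7]C[C:1](O)=[O:5]>>[H]/N=[C:3](\N)[O:5][C:1]1(O)C[NH:7]1`. Take the left side. C3 carries three nitrogens: a doubly bonded one, an amino group and N7. N7 holds its own hydrogen and links through a methylene carbon to C1. C1 is the carbon of the acid group, with a hydroxyl group and the doubly bonded O5. Now the right side. C3 keeps its two outer nitrogens and is joined to O5, and O5 is joined to C1. C1 still carries the hydroxyl group, and C1, N7 and the methylene carbon close a three-membered ring. So N7 has moved from C3 to C1, and O5 now bridges C1 and C3. Read as bond changes: N7-C1 forms, C3-O5 forms, N7-C3 breaks, and C1-O5 drops to a single bond. That is two bonds formed and one broken in the same step. N7, C3, O5 and C1 are the reacting atoms, and at the transition state they form a ring of four atoms.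

Two conventions go on the board next. What follows is electronic energy at B3LYP-D3(BJ)/def2-SVP in the gas phase wherever nothing else is named, with each barrier counted from the minimum at the reactant end of the path. Bond orders are Wiberg bond orders in the IAO basis and charges are IAO charges.

We look at N7-C1, C3-O5 and N7-C3 on the climb. 25% into the stretch of the path in which the bonds change, the electronic energy at B3LYP-D3(BJ)/def2-SVP in the gas phase stands at 65.9 kcal/mol above the minimum at the reactant end of the path; N7-C1 is 1.73 Å long (bond order 0.39), C3-O5 is 2.06 Å long (0.11), N7-C3 is 1.50 Å long (0.90).

Where does the transition state lie? The transition state comes at 59% of the stretch of the path in which the bonds change. How far have the bonds come there? The three forming and breaking bonds have made 63% of their change in bond order at the transition state, on average: by that measure (under 40% early, over 60% late) it is late; where it lies on the way, in per cent of the stretch, is another measure. And what do N7-C1, C3-O5 and N7-C3 look like at that saddle point? 59% into the stretch of the path in which the bonds change, the electronic energy at B3LYP-D3(BJ)/def2-SVP in the gas phase stands at 92.8 kcal/mol above the minimum at the reactant end of the path; N7-C1 is 1.49 Å long (bond order 0.81), C3-O5 is 1.71 Å long (0.51), N7-C3 is 1.81 Å long (0.49). For the climb to this saddle point, the calculation gives a barrier in electronic energy above the minimum at the reactant end of the path at B3LYP-D3(BJ)/def2-SVP in the gas phase that comes to 92.8 kcal/mol. Beside it stands a barrier in electronic energy above the minimum at the reactant end of the path at ωB97M-V/def2-TZVP//B3LYP-D3(BJ)/def2-SVP in the gas phase that comes to 89.6 kcal/mol.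

Do the bonds change together or one after the other? Along the path N7-C1 changes before N7-C3, and along the path C3-O5 lags behind N7-C1. Along the path N7-C3 and C3-O5 change together. Along the path the bonds change in one stage. Where on the stretch does each bond reach the midpoint of its change? N7-C1 reaches half of its change at 32% of the stretch of the path in which the bonds change, N7-C3 reaches half of its change at 55% of that stretch, and C3-O5 reaches half of its change at 59% of that stretch.

We go on along the stretch and look once more at C3-O5 and N7-C3, with N7-C1 beside them. 98% into the stretch of the path in which the bonds change, the electronic energy at B3LYP-D3(BJ)/def2-SVP in the gas phase stands at 60.8 kcal/mol above the minimum at the reactant end of the path; N7-C1 is 1.43 Å long (bond order 0.96), C3-O5 is 1.42 Å long (0.91), N7-C3 is 2.27 Å long (0.04). The point at 98% of that stretch is not the path's end: its energy stands 23.6 kcal/mol above the minimum at the product end of the path. The calculation gives a reaction energy in electronic energy between the minima at the two ends of the path at B3LYP-D3(BJ)/def2-SVP in the gas phase that comes to 37.2 kcal/mol.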